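The question: how high is the barrier of `c12c(c(c(n2[n:7]ccc1)-c1ccccc1)-c1ccccc1)OC(C)=O.C[CH2:2][Br:5]>>[n+:7]1([CH2:2]C)n2c(-c3ccccc3)c(-c3ccccc3)c(OC(C)=O)c2ccc1.[Br-:5]`, and how long are the two changing bonds at its transition state?

The forecaster reasoned at first sight that N7 would attack C2 from behind and expel the bromide in a single act. In the substrate, N7 stands in the six-membered ring and is bonded to the bridgehead nitrogen that the two rings share. The five-membered ring carries the acetoxy group and two phenyl groups. In the bromoethane, C2 is the methylene carbon and bears Br5. N7-C2 forms and C2-Br5 breaks. The products are a ring cation with an ethyl group on N7 and a bromide anion.

The forecaster reasoned that two neutral molecules would become an ion pair, and it concluded that the separating charges would weigh on the barrier. It thought N7 a reasonably good nucleophile. The fused ring framework should help to spread the positive charge. It expected the remote acetoxy group to matter little. The phenyl group nearest N7 should hinder the approach of the ethyl group. The methyl group on C2 should also hinder attack from behind. The forecaster reasoned that bringing the two separate molecules together would cost further free energy on top of the electronic barrier. It expected a late transition state resembling an ion pair. The C2-Br5 bond should be stretched beyond its normal length because the bromide would have gone some distance. The forecaster reasoned that the forming N7-C2 bond would be longer than the final bond but advanced.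

What happens here is a substitution of halide by a pyridine-type ring nitrogen.

The source of energies and geometries is the neural network potential OrbMol v2.

The measure is gas-phase free energy (low modes treated after Grimme, at 298 K and 1 atm), from the separate molecules, if nothing else is said.

For the two reactants, the computation gives a 49.1 kcal/mol barrier. The blind forecast of 36.0 kcal/mol for the barrier lay 13.1 kcal/mol too low. A single initial conformer underlies the barrier.

GFN2-xTB provided the Wiberg bond orders and the charges. The saddle point carries an N7-C2 bond order of 0.44 at the transition state and a C2-Br5 bond order of 0.40.

Next come the distances, beginning with the forming bond. The computed structures have N7-C2 at 1.48 Å at the path's end and an N7-C2 distance of 1.91 Å at the saddle point. The guess of 2.02 Å for N7-C2 lay 0.11 Å too long.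

The breaking bond remains. Its computed values are a C2-Br5 distance of 1.96 Å at the start of the path and a C2-Br5 distance of 2.67 Å in the transition structure. The forecast of 2.52 Å for C2-Br5 was 0.15 Å too short. The potential was trained to match ωB97M-V in def2-TZVPD.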